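Begin with what the drawing commits us to: `C/[N+:8]([CH2-:2])=[CH:9]\c1ccc(F)cc1.OC[C:4]#[CH:5]>>C[N:8]1[CH2:2][C:4](CO)=[CH:5][C@H:9]1c1ccc(F)cc1`. On the left, C2 is a methylene end on N8, which also carries a methyl group and the positive formal charge, while C2 has the negative one. C9 is double-bonded to N8 and bears one hydrogen and a phenyl ring with fluorine on it. In the other molecule, C5 is the terminal alkyne carbon, still holding its hydrogen, and C4 carries the hydroxymethyl group. The step drawn here, read from left to right, is a 1,3-dipolar cycloaddition of an azomethine ylide to an alkyne. Partner A is `[CH2-:2]/[N+:8](C)=[CH:9]/c1ccc(F)cc1`, which bears C2, N8 and C9, and partner B is `[CH:5]#[C:4]CO`, which bears C4 and C5.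

Two bonds form, C9-C5 and C2-C4, and the product has a five-membered ring of N8, C2, C4, C5 and C9. C9-N8 drops to a single bond, and C5-C4 is drawn triple on the left and double on the right. A drawing holds no distances, and those have to come from the calculation.

How long are the two new bonds at the saddle point? The optimised structure has C9-C5 at 2.48 Å and C2-C4 at 2.49 Å at the transition state. The path ends with a C9-C5 distance of 1.51 Å at the product end of the path and a C2-C4 distance of 1.51 Å.

Distances alone leave the bonding open, and bond orders come next: the charges are IAO charges and the bond orders are of Wiberg's kind, in the IAO basis, at B3LYP-D3(BJ)/def2-SVP. Has one new bond come further than the other? C9-C5 has made 17% of its change in bond order at the transition state, and C2-C4 has made 18% of its change in bond order. In the comparison of the two, at the transition state, C2-C4 and C9-C5 are about equally far along. And the position of the saddle point on the path? The saddle point is early, and the path has a single stage.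

Which partner supplies electrons? Partner A has given up 0.13 e of charge at the transition state, and partner B has taken up 0.13 e of charge at the transition state.

Energies need their terms stated: the setting, unless another is named: electronic energy, ωB97M-V/def2-TZVP//B3LYP-D3(BJ)/def2-SVP, the gas phase, with a barrier measured from the complex of the two partners. Which pairing of frontier orbitals has the narrower gap? The gap from the HOMO of partner B to the LUMO of partner A at B3LYP-D3(BJ)/def2-SVP, 6.3 eV, is larger than the gap from the HOMO of partner A to the LUMO of partner B at B3LYP-D3(BJ)/def2-SVP, 4.8 eV.

What does it cost to bend each partner into shape? The electronic distortion energy of partner A at B3LYP-D3(BJ)/def2-SVP in the gas phase, 4.4 kcal/mol, and that of partner B, 4.9 kcal/mol, are about the same. And what comes back once the bent partners meet? The calculation finds an electronic interaction energy of -13.5 kcal/mol between the two distorted partners at the transition state at B3LYP-D3(BJ)/def2-SVP in the gas phase.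

How high is the barrier, then? The step in the calculation needs a 2.6 kcal/mol barrier at ωB97M-V/def2-TZVP//B3LYP-D3(BJ)/def2-SVP in the gas phase, in electronic energy, above the complex of the two partners.

Where does it end? The path closes with a reaction energy of -83.4 kcal/mol at ωB97M-V/def2-TZVP//B3LYP-D3(BJ)/def2-SVP in the gas phase, in electronic energy, between the minima at the two ends of the path.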